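The question is this: for the step `Clc1ccccc1[N:3]=[N+:8]=[N-:5].FC(F)(F)OC[C:9]#[CH:2]>>FC(F)(F)OC[c:9]1[n:3](-c2ccccc2Cl)[n:8][n:5][cH:2]1`, how high is the barrier at each level of theory applied to its one saddle point?

The new bonds N3-C9 and N5-C2 have to form, and the drawing marks no bond as broken outright. N3 is the azide nitrogen that carries the ortho-chlorophenyl ring, N8 is the central nitrogen with the formal plus charge, and N5 is the terminal nitrogen with the formal minus charge. On the alkyne, C2 is the terminal carbon with its hydrogen, and C9 carries the methylene group, whose oxygen bears the trifluoromethyl group. N3, N8, N5, C2 and C9 make up the five-membered ring of the product, with the aryl ring on N3 and the side chain on C9, two neighbouring ring atoms. C9-C2, a triple bond in the alkyne, and N8-N5 both end up as ring bonds. The step drawn here, read from left to right, is a 1,3-dipolar cycloaddition of an azide to an alkyne.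

The saddle point and the minima on both sides were optimised at B3LYP-D3(BJ)/def2-SVP, and each other level is a single point on those same geometries. What barrier and what reaction energy does each level give? By how much does the barrier shift when the functional changes, and by how much when the basis set changes as well?

Unless something else is named, an energy here is an electronic energy at B3LYP-D3(BJ)/def2-SVP in the gas phase and a barrier is counted from the separated molecules. The geometry's own level comes first, and there the step has a barrier that comes to 9.8 kcal/mol in electronic energy above the separated molecules at B3LYP-D3(BJ)/def2-SVP in the gas phase. The step as a whole carries a reaction energy that comes to -74.9 kcal/mol in electronic energy between the separate, relaxed molecules of the two sides at B3LYP-D3(BJ)/def2-SVP in the gas phase.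

Now the functional changes while the basis set stays, and on the same geometries the step has a barrier that comes to 10.0 kcal/mol in electronic energy above the separated molecules at PBE0-D3(BJ)/def2-SVP//B3LYP-D3(BJ)/def2-SVP in the gas phase. The step as a whole now carries a reaction energy that comes to -83.4 kcal/mol in electronic energy between the separate, relaxed molecules of the two sides at PBE0-D3(BJ)/def2-SVP//B3LYP-D3(BJ)/def2-SVP in the gas phase. From B3LYP-D3(BJ)/def2-SVP to PBE0-D3(BJ)/def2-SVP//B3LYP-D3(BJ)/def2-SVP the barrier, counted from the separated molecules, moves by 0.2 kcal/mol: the two values count as about the same; both barriers are in electronic energy in the gas phase.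

The remaining level keeps that functional and changes the basis set, and on the same geometries the step then has a barrier that comes to 13.9 kcal/mol in electronic energy above the separated molecules at PBE0-D3(BJ)/def2-TZVP//B3LYP-D3(BJ)/def2-SVP in the gas phase. For the step as a whole it gives a reaction energy that comes to -77.6 kcal/mol in electronic energy between the separate, relaxed molecules of the two sides at PBE0-D3(BJ)/def2-TZVP//B3LYP-D3(BJ)/def2-SVP in the gas phase. From B3LYP-D3(BJ)/def2-SVP to PBE0-D3(BJ)/def2-TZVP//B3LYP-D3(BJ)/def2-SVP the barrier, counted from the separated molecules, rises by 4.1 kcal/mol; both barriers are in electronic energy in the gas phase.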